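Student: In `C[O:1][C:7](C)(C)[CH:9](N)[CH2:5]N>>C[O:1][CH:9](N)[C:7](C)(C)[CH2:5]N`, what happens to the four bonds on the way from one isomer to the other, and how high is the climb?

Let us begin with what the drawing shows. In the reactant `C[O:1][C:7](C)(C)[CH:9](N)[CH2:5]N`, C7 carries two methyl groups and the methoxy oxygen O1. Its neighbour C9 carries an amino group, one hydrogen and the methylene carbon C5, which bears a second amino group. In the product `C[O:1][CH:9](N)[C:7](C)(C)[CH2:5]N`, the methoxy group sits on C9 and the aminomethyl carbon sits on C7. The two substituents have traded places across the bond that joins C7 and C9. Two bonds break, C7-O1 and C9-C5. Two bonds form, C9-O1 and C7-C5. The reacting atoms O1, C7, C9 and C5 make up a ring of four atoms at the transition state.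

A forecaster who saw only the structures worked through this as follows. The forecaster reasoned that a neutral, saturated molecule with no reagent and no solvent to help would need a very large amount of energy for such a swap. It reasoned that stretching C7-O1 would leave positive charge on a tertiary carbon, so that this bond should lengthen first. The shift of C5 from C9 to C7 was expected to come next, and the forecaster thought that the amino group on C9 would then steady the charge arriving there. Closure of C9-O1 was expected only at the end. The forecaster pictured ionisation as one phase and the carbon shift with recapture of oxygen as a second, so that the path would run in two stages over a single saddle. The saddle itself was expected to lie midway in overall progress, that is, central.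

Now to the calculation, with two conventions set down beforehand. For energies, unless something else is named, an energy here is an electronic energy at B3LYP-D3(BJ)/def2-SVP in the gas phase, and a barrier is counted from the minimum at the reactant end of the path. For the bonds, charges are IAO charges and bond orders are Wiberg bond orders in the IAO basis.

Look at the two breaking bonds on the way up, and at how distant O1 still is from C9: 25% into the stretch of the path in which the bonds change, the electronic energy at B3LYP-D3(BJ)/def2-SVP in the gas phase stands at 60.3 kcal/mol above the minimum at the reactant end of the path; C7-C5 is 2.42 Å long (bond order 0.08), C9-O1 is 2.54 Å long (0.02), C9-C5 is 2.00 Å long (0.62), C7-O1 is 2.04 Å long (0.49).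

Where is the top of the path? In the calculation, the transition state lies at 43% of the stretch of the path in which the bonds change. The path's own summit corresponds to a barrier of 73.8 kcal/mol in electronic energy above the minimum at the reactant end of the path at B3LYP-D3(BJ)/def2-SVP in the gas phase. A single-point energy on the same geometries yields a barrier of 82.7 kcal/mol in electronic energy above the minimum at the reactant end of the path at ωB97M-V/def2-TZVP//B3LYP-D3(BJ)/def2-SVP in the gas phase. On the height, the blind forecast of 62.0 kcal/mol for the barrier in electronic energy above the minimum at the reactant end of the path at B3LYP-D3(BJ)/def2-SVP in the gas phase was 11.8 kcal/mol too low.

Just past the summit, the thing to watch is the migrating carbon C5 between its old and new partners, and the oxygen between its own two carbons: 49% into the stretch of the path in which the bonds change, the electronic energy at B3LYP-D3(BJ)/def2-SVP in the gas phase stands at 72.5 kcal/mol above the minimum at the reactant end of the path; C7-C5 is 2.18 Å long (bond order 0.38), C9-O1 is 2.37 Å long (0.13), C9-C5 is 2.28 Å long (0.20), C7-O1 is 2.34 Å long (0.09).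

Do the four bonds change in a definite sequence? For the oxygen, along the path C9-O1 lags behind C7-O1. For the carbon C5, along the path C7-C5 lags behind C9-C5. Between the two breaking bonds, the blind forecast that C7-O1 would change before C9-C5 along the path has the numbers leaning in its favour: they put C7-O1 ahead, though not by enough on every measure for a firm call.

As to the location of the saddle, the forecast that the transition state would be central holds: judged by how far the bond changes have come, the transition state is central.

The forecast that the path would run in two stages does not hold: along the path the bonds change in one stage.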